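Look at the two structures with me, `C[CH2:4][C:2]([NH2:3])(O)C[C:5](=[O:1])O` on the left and `[H]/[N:3]=[C:2](\O)C[C:5](O)([OH:1])[CH2:4]C` on the right, and start where the forecaster started. The forecaster pictured one cyclic event in which an ethyl group moves over while a proton crosses from nitrogen to oxygen. Let me show you the atoms. C4 is the methylene carbon of the ethyl group. It is attached to C2, the carbon that also carries the amino group and a hydroxyl group. One methylene further along sits C5, the carboxyl carbon, with its carbonyl oxygen O1. In the product C4 is attached to C5. The bond C2-C4 breaks and the bond C4-C5 forms. The hydrogen H3 does the matching thing: N3-H3 breaks and O1-H3 forms. In the drawn product C2-N3 rises to a double bond and C5-O1 drops to a single bond. The reacting atoms form a ring of six atoms at the transition state.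

What did the forecaster make of that? The forecaster reasoned that an alkyl carbon should migrate poorly, since it has no lone pair and no pi system to support it while it is partly bonded on both sides. It thought that the substituents on C2 and the accepting carbonyl group would help only somewhat, so a costly barrier was expected. The forecaster judged the product side to be less stable than the reactant side, so the transition state should lean toward the product and be late. The breaking carbon-carbon bond was expected to be stretched beyond a normal single bond. The forecaster argued that the oxygen should accept the proton readily, so the new bond from oxygen to hydrogen was expected to be close to its final length at the saddle point.

Now to the optimised structures, and geometry comes before energy. How long is the breaking bond to begin with? The reactant minimum has C2-C4 at 1.54 Å at the reactant end of the path. The saddle point shows C2-C4 at 2.44 Å at the transition state. On this length, the forecast of 2.15 Å for C2-C4 was 0.29 Å too short. The partner bond is found with C4-C5 at 2.14 Å, on its way to C4-C5 at 1.54 Å at the product end of the path.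

Where is the proton meanwhile? Its old bond starts with N3-H3 at 1.02 Å at the reactant end of the path, and at the saddle point you find N3-H3 at 1.07 Å at the transition state. Its new bond stands with O1-H3 at 1.64 Å. The forecast of 1.15 Å for O1-H3 was 0.49 Å too short.

Lengths are one measure, and you can also ask how far each bond has come. A word on conventions: the charges are IAO charges and the bond orders are of Wiberg's kind, in the IAO basis, at B3LYP-D3(BJ)/def2-SVP. For the two carbon-carbon bonds, C2-C4 has made 78% of its change in bond order at the transition state, and C4-C5 has made 43% of its change in bond order. For the two bonds to H3, N3-H3 has made 20% of its change in bond order, and O1-H3 has made 17% of its change in bond order. As to the sequence, along the path N3-H3 lags behind C2-C4, and along the path N3-H3 and O1-H3 change together. Does the path pause anywhere? In the calculation, the path has a single stage. Across the set, the four forming and breaking bonds have made 40% of their change in bond order on average at the transition state. Concerning the position of the saddle point, the blind forecast that the transition state would be late does not hold: this is an early transition state.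

What happens to the migrating carbon itself? You go from C4 with a charge of -0.25 e at the reactant end of the path to C4 with a charge of -0.43 e at the transition state. The carbon it leaves goes from C2 with a charge of 0.34 e at the reactant end of the path to C2 with a charge of 0.43 e at the transition state.

That leaves the energies, and you need the convention for them: the level is ωB97M-V/def2-TZVP//B3LYP-D3(BJ)/def2-SVP in the gas phase and the energies are given in electronic energy, unless something else is named; a barrier is counted from the minimum at the reactant end of the path. Between the two minima the calculation finds a reaction energy of 14.0 kcal/mol in electronic energy between the minima at the two ends of the path at ωB97M-V/def2-TZVP//B3LYP-D3(BJ)/def2-SVP in the gas phase. How high is the climb? Begin with the level of the geometry, which has a 71.6 kcal/mol barrier in electronic energy above the minimum at the reactant end of the path at B3LYP-D3(BJ)/def2-SVP in the gas phase. A second functional on the same geometries comes to a 78.9 kcal/mol barrier in electronic energy above the minimum at the reactant end of the path at M06-2X/def2-TZVP//B3LYP-D3(BJ)/def2-SVP in the gas phase. The reference value is a 78.7 kcal/mol barrier in electronic energy above the minimum at the reactant end of the path at ωB97M-V/def2-TZVP//B3LYP-D3(BJ)/def2-SVP in the gas phase. Set against that number, the blind forecast of 66.0 kcal/mol for the barrier in electronic energy above the minimum at the reactant end of the path at ωB97M-V/def2-TZVP//B3LYP-D3(BJ)/def2-SVP in the gas phase was 12.7 kcal/mol too low.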